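How far does the barrier of this ring closure shift between the two kinds of calculation, and what do I allow for on the next step of its class?

Start from the drawing, `C/[CH:6]=[N:1]/[CH:7]=[C:2]=O>>C[CH:6]1[C:2](=O)[CH:7]=[N:1]1`, and look at what sits on the reacting atoms. C6 carries a methyl group and one hydrogen and is double-bonded to N1. N1 carries no hydrogen and links C6 to C7. C7 carries one hydrogen and is double-bonded to C2, and C2 carries a doubly bonded oxygen.

What changes in this step is this: a carbon-carbon bond forms, a carbon-nitrogen single bond becomes a double bond, a carbon-carbon double bond becomes a single bond and a carbon-nitrogen double bond becomes a single bond; the class of this step holds steps that start from one molecule, taken from a public data set and computed anew, that share one pattern of such changes with it. Of a structure only the changing bonds, and which of them have an atom in common, decide on membership; 10 non-hydrogen atoms is the largest member's size.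

The reactant `C/[CH:6]=[N:1]/[CH:7]=[C:2]=O` is an open chain: an imine whose nitrogen stands on the hydrogen-bearing carbon of a ketene. C2 is the ketene carbon that holds the oxygen, and C6 is the imine carbon. These two atoms stand at the ends of the stretch through C7 and N1, and C6-C2 is the new bond that forms between them. C7-C2 drops to a single bond. C7-N1 rises to a double bond. C6-N1 drops to a single bond. The product `C[CH:6]1[N:1]=[CH:7][C:2]1=O` is a four-membered ring. C2 is now a ketone carbon bonded to C6 and C7, and C6 now bears the methyl group, one hydrogen, N1 and C2.

Gas phase, electronic energies, barriers from the minimum at the reactant end of the path; the geometries come from B3LYP-D3(BJ)/def2-SVP. At B3LYP/def2-SVP this step's barrier is 31.3 kcal/mol, at B3LYP-D3(BJ)/def2-SVP 30.9 kcal/mol: a move by -0.4 kcal/mol. Of its class 289 steps are computed alike: for them that move has a median of -0.3 kcal/mol, and eight of ten lie between -0.8 kcal/mol and +0.1 kcal/mol: this step lies inside that span. A small median move, -0.3 kcal/mol: the allowance is what to mind; for a next step of this class computed alike, add the class's median to its barrier at B3LYP/def2-SVP and allow 0.5 kcal/mol either way for the barrier at B3LYP-D3(BJ)/def2-SVP: eight of ten or more of the counted steps lay inside. If nothing is added, this step's barrier at B3LYP/def2-SVP is 0.4 kcal/mol off the one at B3LYP-D3(BJ)/def2-SVP; the class's median added gives a sum of 31.0 kcal/mol, 0.1 kcal/mol away: within the allowance. This step is itself among the 289 steps counted.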